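Student: How high is the barrier of this step, and how far does the number differ from one level of theory to the next?

Tutor: Start with the drawing: `Clc1cccc(-c2cc[n:1]cc2)c1.[CH2:8]1[O:6][O:3]1>>Clc1cccc(-c2cc[n+:1]([O-:6])cc2)c1.[CH2:8]=[O:3]`. On the left, N1 is the ring nitrogen of a pyridine. The two ring carbons beside it bear only hydrogen, and the carbon opposite N1 carries a benzene ring with a chlorine atom on it. The partner is a ring of three atoms, C8, O6 and O3, with two hydrogens on C8. On the right, N1 has a formal positive charge and holds O6, which has a formal negative charge, while C8 and O3 have left as a small molecule of their own. Reading the two sides against each other, the N1-O6 bond forms, the O6-O3 and O6-C8 bonds break, and the O3-C8 bond rises to a double bond.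

The step drawn here, read from left to right, is an oxidation of a pyridine at nitrogen to its N-oxide by a dioxirane.

The saddle point and the minima on both sides were optimised at B3LYP-D3(BJ)/def2-SVP, and the other two levels are single points on those geometries. Several things are open. How high is the barrier at the level of the geometry? What do the other levels give for it? How far does each lie from the geometry's own number?

Unless the sentence names something else, read every energy as electronic energy at B3LYP-D3(BJ)/def2-SVP in the gas phase and every barrier as measured from the separated molecules. The calculation finds a barrier that comes to 10.1 kcal/mol in electronic energy above the separated molecules at B3LYP-D3(BJ)/def2-SVP in the gas phase. Take the other levels in turn: the one that keeps the basis set of the geometry's level, then the one that changes the basis set as well. The former yields a barrier that comes to 19.1 kcal/mol in electronic energy above the separated molecules at ωB97X-D/def2-SVP//B3LYP-D3(BJ)/def2-SVP in the gas phase. The latter yields a barrier that comes to 20.8 kcal/mol in electronic energy above the separated molecules at ωB97M-V/def2-TZVP//B3LYP-D3(BJ)/def2-SVP in the gas phase.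

Now the two ends of the step: what separates the molecules on the left from those on the right? The geometry's own level has a reaction energy of -34.8 kcal/mol in electronic energy between the separate, relaxed molecules of the two sides at B3LYP-D3(BJ)/def2-SVP in the gas phase. In the same order, next comes a reaction energy of -31.8 kcal/mol in electronic energy between the separate, relaxed molecules of the two sides at ωB97X-D/def2-SVP//B3LYP-D3(BJ)/def2-SVP in the gas phase. Then comes a reaction energy of -27.1 kcal/mol in electronic energy between the separate, relaxed molecules of the two sides at ωB97M-V/def2-TZVP//B3LYP-D3(BJ)/def2-SVP in the gas phase.

That leaves your second question, taken in the same order of levels.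

From B3LYP-D3(BJ)/def2-SVP to ωB97X-D/def2-SVP//B3LYP-D3(BJ)/def2-SVP the barrier, counted from the separated molecules, rises by 9.0 kcal/mol; both barriers are in electronic energy in the gas phase. From B3LYP-D3(BJ)/def2-SVP to ωB97M-V/def2-TZVP//B3LYP-D3(BJ)/def2-SVP the barrier, counted from the separated molecules, rises by 10.7 kcal/mol; both barriers are in electronic energy in the gas phase.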